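Which bonds have to be made and broken in `C/[N+:4]([O-:3])=[CH:6]/c1ccc(F)cc1.c1cc([C:7]#[CH:2])co1>>C[N:4]1[O:3][CH:2]=[C:7](c2ccoc2)[C@H:6]1c1ccc(F)cc1`? Two bonds form: C6-C7 and O3-C2. C6-N4 drops to a single bond, and C7-C2, a triple bond on the left, stands as a double bond on the right. The drawing shows no bond that breaks outright.

What kind of step is this? As drawn, from left to right, this step is a 1,3-dipolar cycloaddition of a nitrone to an alkyne.

Which atoms carry what? On the left, N4 bears a methyl group and a formal positive charge, O3 bears a formal negative charge, and C6 bears a hydrogen and the fluorophenyl ring. C2 is the terminal carbon of the alkyne, and C7 carries the furan ring. The product holds a five-membered ring of N4, O3, C2, C7 and C6. Between the two sides stands the saddle point, where the reacting atoms form a ring of five atoms.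

Where do the geometries come from? The saddle point and the minima on both sides were optimised at B3LYP-D3(BJ)/def2-SVP, and PBE0-D3(BJ)/def2-SVP, M06-2X/def2-TZVP and ωB97M-V/def2-TZVP are single points on those geometries. The setting, unless another is named: electronic energy, B3LYP-D3(BJ)/def2-SVP, the gas phase, with a barrier measured from the separated molecules. Two questions stay open: what does going to each of the other levels do to the barrier, and what barrier stands at each?

The first level to take keeps the basis set of the geometry's own level and changes the functional. From B3LYP-D3(BJ)/def2-SVP to PBE0-D3(BJ)/def2-SVP//B3LYP-D3(BJ)/def2-SVP the barrier, counted from the separated molecules, falls by 1.4 kcal/mol; both barriers are in electronic energy in the gas phase. The two remaining levels change both the functional and the basis set. From B3LYP-D3(BJ)/def2-SVP to M06-2X/def2-TZVP//B3LYP-D3(BJ)/def2-SVP the barrier, counted from the separated molecules, rises by 6.4 kcal/mol; both barriers are in electronic energy in the gas phase. The last of the three shifts belongs to the remaining level. From B3LYP-D3(BJ)/def2-SVP to ωB97M-V/def2-TZVP//B3LYP-D3(BJ)/def2-SVP the barrier, counted from the separated molecules, rises by 4.4 kcal/mol; both barriers are in electronic energy in the gas phase.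

What, then, are the barriers themselves? The geometry's own level carries a barrier that comes to 11.7 kcal/mol in electronic energy above the separated molecules at B3LYP-D3(BJ)/def2-SVP in the gas phase. Taken in the same order, the first of the other levels has a barrier that comes to 10.3 kcal/mol in electronic energy above the separated molecules at PBE0-D3(BJ)/def2-SVP//B3LYP-D3(BJ)/def2-SVP in the gas phase. Next comes a barrier that comes to 18.1 kcal/mol in electronic energy above the separated molecules at M06-2X/def2-TZVP//B3LYP-D3(BJ)/def2-SVP in the gas phase. The third of them has a barrier that comes to 16.1 kcal/mol in electronic energy above the separated molecules at ωB97M-V/def2-TZVP//B3LYP-D3(BJ)/def2-SVP in the gas phase.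

And what separates the two sides of the reaction as a whole? For the geometry's own level, the calculation gives a -44.9 kcal/mol reaction energy in electronic energy between the separate, relaxed molecules of the two sides at B3LYP-D3(BJ)/def2-SVP in the gas phase. In the same order of levels, next stands a -52.4 kcal/mol reaction energy in electronic energy between the separate, relaxed molecules of the two sides at PBE0-D3(BJ)/def2-SVP//B3LYP-D3(BJ)/def2-SVP in the gas phase. Then comes a -43.4 kcal/mol reaction energy in electronic energy between the separate, relaxed molecules of the two sides at M06-2X/def2-TZVP//B3LYP-D3(BJ)/def2-SVP in the gas phase. The step closes with a -46.9 kcal/mol reaction energy in electronic energy between the separate, relaxed molecules of the two sides at ωB97M-V/def2-TZVP//B3LYP-D3(BJ)/def2-SVP in the gas phase.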